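Start with what sits on the reacting atoms: `CCC(=O)[N-:9][N+:4](C)=[CH2:7].[CH:1]#[CH:3]>>CCC(=O)[N:9]1[N:4](C)[CH2:7][CH:1]=[CH:3]1`. The step drawn here, read from left to right, is a 1,3-dipolar cycloaddition of an azomethine imine to an alkyne.

Take the left-hand molecule, `[CH2:7]=[N+:4](C)[N-:9]C(=O)CC`, first. Its reacting atoms form a chain of three, C7, N4 and N9 in a row. N9 carries the formal negative charge and a propanoyl group, bonded through the carbonyl carbon, so a carbonyl group sits directly next to this end of the chain. N4, the middle atom, carries the formal positive charge and a methyl group. C7 is a methylene end with two hydrogens and no other substituent, joined to N4 by a double bond. The two formal charges cancel, so the molecule is neutral overall.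

The partner, `[CH:1]#[CH:3]`, is the plainest alkyne there is: C1 and C3 joined by a triple bond, with one hydrogen on each carbon and no substituent. As drawn, the two carbons are equivalent, and the labels simply record which carbon meets which end of the chain.

Two bonds form. C7-C1 is a new bond between the methylene carbon and one alkyne carbon. N9-C3 is a new bond between the acylated nitrogen and the other alkyne carbon. C7-N4 drops to a single bond. C1-C3 is drawn as a triple bond on the left of the arrow and as a double bond on the right. The nitrogen-nitrogen bond is drawn single on both sides.

New in the product, `CCC(=O)[N:9]1[CH:3]=[CH:1][CH2:7][N:4]1C`, is a five-membered ring holding both nitrogens. N9 is now neutral and keeps its propanoyl group, N4 is neutral and keeps its methyl group, and C7 has become a ring methylene.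

B3LYP-D3(BJ)/def2-SVP for energies, geometries and harmonic frequencies alike, ideal gases at 298.15 K and 1 atm each; in this class two molecules meet at the saddle point, and barriers count from the separated molecules. The Gibbs free energy of activation is the electronic barrier plus the changes in zero-point energy and thermal enthalpy, plus the entropy term, which is minus the temperature times the change in entropy. In electronic energy 7.8 kcal/mol, in free energy 18.5 kcal/mol: this reaction's correction comes to +10.7 kcal/mol. Two molecules become one unit at the saddle point, so free motion turns into vibration: the entropy term alone comes to +10.3 kcal/mol. Over 54 counted reactions of the class: a median of +13.2 kcal/mol, +11.7 kcal/mol to +15.0 kcal/mol for four in five; here it lies under that range. Among these reactions a correction of +13.2 kcal/mol brought the electronic barrier to the one in free energy, within a margin of 1.8 kcal/mol, in at least four cases in five. Here: 7.8 kcal/mol plus 13.2 kcal/mol makes 21.0 kcal/mol, against 18.5 kcal/mol computed: 2.5 kcal/mol apart, outside the margin.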